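The bonds to make in `CCCC(C)(C)[C:1]#[CH:6].C[S:2][OH:4]>>CCCC(C)(C)/[CH:1]=[CH:6]/[S@:2](C)=[O:4]` are C1-H4 and C6-S2, and the bond to break is O4-H4: hydrogen H4 leaves O4 for C1, and sulfur S2 joins the terminal alkyne carbon C6. One partner is a terminal alkyne, with its triple bond between C1 and C6. C6 stands at the end of the chain and carries one hydrogen. C1 is bonded to a quaternary carbon, which bears two methyl groups and a straight propyl chain. That carbon has no hydrogen of its own. The other partner is methanesulfenic acid: a methyl group on S2, S2 singly bonded to O4, and O4 carrying H4. The two atoms that reach the alkyne, S2 and H4, are joined through O4. What is new in the product is this: C1 bears the former H4, C6 bears S2, the C1-C6 link is drawn as a double bond, and O4 is drawn doubly bonded to S2, now a stereogenic sulfur.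

30 reactions that we have computed ourselves make up a card (a summary in numbers, counted over reactions of one class) of this reaction's class: each is, as drawn, a syn addition of a sulfenic acid to an alkyne over five centres, giving the vinyl sulfoxide; they all pair a terminal alkyne with methanesulfenic acid or another sulfenic acid; for each the path counted is the one that forms the new stereogenic double bond in the (E) form; each holds 6 to 12 non-hydrogen atoms in all. At ωB97M-V/def2-TZVP//B3LYP-D3(BJ)/def2-SVP in the gas phase, all energies are electronic; a barrier counts from the separated molecules. On the card the middle eight tenths of the barriers run from 10.9 kcal/mol to 16.9 kcal/mol, around a median of 14.8 kcal/mol. Estimating each member by the median of all the others gives a mean absolute error of 1.7 kcal/mol, and 60% of the members come out within two kcal/mol. The estimate for this reaction is 14.7 kcal/mol: the median of the members beside it. This reaction's calculated barrier is 15.3 kcal/mol. Among the card's barriers this one lies inside the span that holds eight of ten. By 0.6 kcal/mol the estimate is too low: a miss smaller than the card's mean error, 1.7 kcal/mol. At the saddle point, in eight of ten of the card's reactions C1-H4 measures between 1.43 Å and 1.56 Å; the card's estimate is 1.46 Å, the calculated length 1.43 Å; in eight of ten of the card's reactions C6-S2 measures between 2.31 Å and 2.37 Å; the card's estimate is 2.33 Å, the calculated length 2.36 Å; in eight of ten of the card's reactions O4-H4 measures between 1.10 Å and 1.17 Å; the card's estimate is 1.16 Å, the calculated length 1.17 Å.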